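Question: how far does the computed barrier of the cyano shift in `C/N=C(\O)NCC#N` move when the energy is taken at other levels on the same set of optimised structures?

At the saddle point the reacting atoms form a ring of five atoms. Its members can be read from the labelled reaction, `C/[N:8]=[C:3](\O)[NH:9][CH2:2][C:7]#N>>C[N:8]([C:7]#N)/[C:3](O)=[NH+:9]\[CH2-:2]`. Going round, they are N8, C3, N9, C2 and C7. In the reactant `C/[N:8]=[C:3](\O)[NH:9][CH2:2][C:7]#N`, the imine nitrogen N8 carries a methyl group and is joined by a double bond to C3, which also holds the hydroxyl group. C3 is joined to N9, N9 to the methylene carbon C2, and C2 to the cyano carbon C7. The chain therefore runs from N8 to C7 over four bonds, and the ring is completed by the contact between its two ends.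

Two bonds change as drawn. N8-C7 forms. C2-C7 breaks. The cyano group thus leaves the methylene carbon and arrives on the nitrogen that bears the methyl group. C3-N8 drops to a single bond, and the double bond at C3 is now drawn toward N9. The product `C[N:8]([C:7]#N)/[C:3](O)=[NH+:9]\[CH2-:2]` is drawn with a positive formal charge on N9 and a negative formal charge on C2, while the reactant is drawn with no formal charges.

The saddle point and the minima on both sides of it were optimised at B3LYP-D3(BJ)/def2-SVP in the gas phase. The other levels enter as single points on these structures. How high is the barrier, and what does each change of level do to it?

For what comes next, energies are given in electronic energy at B3LYP-D3(BJ)/def2-SVP in the gas phase, unless something else is named, and a barrier is counted from the minimum at the reactant end of the path.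

The shifts are taken in this order: the level that has the same name apart from the dispersion term, then the two levels with the other basis set. To begin, in electronic energy in the gas phase, the change from B3LYP-D3(BJ)/def2-SVP to B3LYP/def2-SVP//B3LYP-D3(BJ)/def2-SVP raises the barrier, counted from the minimum at the reactant end of the path, by 1.4 kcal/mol. For the next level, in electronic energy in the gas phase, the change from B3LYP-D3(BJ)/def2-SVP to M06-2X/def2-TZVP//B3LYP-D3(BJ)/def2-SVP raises the barrier, counted from the minimum at the reactant end of the path, by 5.9 kcal/mol. For the remaining level, in electronic energy in the gas phase, the change from B3LYP-D3(BJ)/def2-SVP to ωB97M-V/def2-TZVP//B3LYP-D3(BJ)/def2-SVP raises the barrier, counted from the minimum at the reactant end of the path, by 8.0 kcal/mol.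

Now the barriers themselves, in the same order of levels, starting from the geometry's own. According to the calculation, the barrier in electronic energy above the minimum at the reactant end of the path in the gas phase, always with the saddle point and the minima on both sides as optimised at B3LYP-D3(BJ)/def2-SVP, comes to 67.5 kcal/mol at B3LYP-D3(BJ)/def2-SVP, 68.9 kcal/mol at B3LYP/def2-SVP, 73.4 kcal/mol at M06-2X/def2-TZVP and 75.5 kcal/mol at ωB97M-V/def2-TZVP.

What does the step cost or return between its two end minima? The geometry's own level yields a 53.0 kcal/mol reaction energy in electronic energy between the minima at the two ends of the path at B3LYP-D3(BJ)/def2-SVP in the gas phase. Next comes a 53.8 kcal/mol reaction energy in electronic energy between the minima at the two ends of the path at B3LYP/def2-SVP//B3LYP-D3(BJ)/def2-SVP in the gas phase. The third value is a 58.8 kcal/mol reaction energy in electronic energy between the minima at the two ends of the path at M06-2X/def2-TZVP//B3LYP-D3(BJ)/def2-SVP in the gas phase. The series closes with a 61.3 kcal/mol reaction energy in electronic energy between the minima at the two ends of the path at ωB97M-V/def2-TZVP//B3LYP-D3(BJ)/def2-SVP in the gas phase.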